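Begin with what the drawing puts on and next to the reacting atoms: `CC[C:2]#[N+:7][N-:9][C:8](OC)=[O:3]>>CC[c:2]1[n:7][n:9][c:8](OC)[o:3]1`. An ethyl group sits on C2, which is triply bonded to N7 as drawn. O3 is the doubly bonded oxygen on C8; C8 also carries a methoxy group and is joined to N9, the atom with the formal negative charge. As drawn, from left to right, this step is a ring closure of an N-acyl nitrile imine to a 1,3,4-oxadiazole. The ring closes through the carbonyl oxygen of the alkoxycarbonyl group on nitrogen, not through that group's alkoxy oxygen.

What has to change? The drawing marks one bond that forms, C2-O3, and none that breaks. The product as drawn holds a five-membered ring. That leaves the questions a drawing cannot settle. How close are O3 and C2 at the saddle point? How far have C2-N7, C8-O3 and N9-C8 moved by then? How high is the climb?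

Take the distance. The optimised geometry has C2-O3 measuring 2.26 Å at the transition state; the closed ring then has C2-O3 measuring 1.38 Å at the product end of the path. How much bonding does that distance carry? Here by bond order is meant the Wiberg bond order in the IAO basis, by charge the IAO charge, at B3LYP-D3(BJ)/def2-SVP. The calculation finds C2-O3 with a bond order of 0.22 at the transition state, and C2-O3 stands at 18% of its change in bond order. For the neighbouring bonds the optimised structure has C2-N7 with a bond order of 2.25, C8-O3 with a bond order of 1.56 and N9-C8 with a bond order of 1.20. Where does that place the saddle point on the path? This is an early transition state, and the path runs in one stage.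

Does either end of the forming bond change its charge on the way up? The carbon end shows 0.09 e on C2 at the reactant end of the path and 0.20 e on C2 at the transition state. The oxygen end shows -0.50 e on O3 at the reactant end of the path and -0.49 e on O3 at the transition state.

How high, then, is the climb? For what comes now, read every energy as electronic energy at ωB97M-V/def2-TZVP on geometries from B3LYP-D3(BJ)/def2-SVP in the gas phase unless the sentence names something else, and every barrier as measured from the reactant at its lowest located minimum. The calculation gives an 8.9 kcal/mol barrier above the reactant at its lowest located minimum, in electronic energy at ωB97M-V/def2-TZVP//B3LYP-D3(BJ)/def2-SVP in the gas phase. Does a continuum medium alter that height? The barrier, counted from the reactant at its lowest located minimum, rises by 1.5 kcal/mol on the way from the gas phase into the SMD (solvation model based on density) continuum model of acetonitrile, at B3LYP-D3(BJ)/def2-SVP, in electronic energy. And where does the step end? The path closes with a reaction energy of -29.8 kcal/mol between the reactant and the product, each at its lowest located minimum, in electronic energy at ωB97M-V/def2-TZVP//B3LYP-D3(BJ)/def2-SVP in the gas phase.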